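Look at the board with me: here is today's step, `COC(=O)O[C:9]1=[CH:6][C@@H:8]([Si:1](C)(C)C)[CH:5]=[CH:2]1>>COC(=O)O[C:9]1=[CH:2][C@H:5]([Si:1](C)(C)C)[CH:8]=[CH:6]1`. What sits on the reacting atoms? Start with C8, the ring carbon with four single bonds as drawn: it carries a hydrogen and the trimethylsilyl group, joined through Si1. Its two ring neighbours are C6 and C5, and each of them bears a hydrogen. Next to C6 stands C9, which has no hydrogen and carries the methyl carbonate group through an oxygen. The remaining ring atom, C2, bears a hydrogen and links C9 to C5. Count round the ring and you get five carbons: C8, C6, C9, C2 and C5. The double bonds as drawn are C9-C6 and C5-C2, joined by the single bond C2-C9, so the ring is a cyclopentadiene with silicon on its saturated carbon.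

Now go to the right-hand side. Where is the silicon? Si1 is bonded to C5, the other ring neighbour of C8. Which bonds change, then? Si1-C8 breaks and Si1-C5 forms. The ring has to rearrange its double bonds as well: C8-C6 rises to a double bond, C2-C9 rises to a double bond, C5-C2 drops to a single bond and C9-C6 drops to a single bond. Does any hydrogen change place? Each of C2, C5, C6 and C8 keeps its own in both structures. The carbonate group stays on C9, and none of its own bonds changes.

Now read the two sides again, walking round the ring from the carbon that bears silicon. Both times you pass a carbon with a hydrogen, then a double bond to the carbon with the carbonate group, then a single bond, then a second double bond. The connectivity is identical and the stereo mark at the silicon-bearing carbon is opposite, so the product is the mirror image of the reactant.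

How high is the pass between these two mirror images? Energies are electronic, at B3LYP-D3(BJ)/def2-SVP; the barrier is counted from the minimum at the reactant end of the path; each number in a solvent rests on single points at the gas-phase geometries and is set against the gas phase; 0.5 kcal/mol or less counts as about the same. For this shift of Si1 the calculation finds a barrier of 15.1 kcal/mol in the gas phase. The conductor-like model lowers the barrier by 0.6 kcal/mol in acetonitrile and lowers it by 0.3 kcal/mol in toluene: the second counts as about the same as in the gas phase. SMD lowers the barrier by 0.9 kcal/mol in acetonitrile and lowers it by 0.4 kcal/mol in toluene: the second counts as about the same as in the gas phase. The conductor-like model and SMD lie within 0.5 kcal/mol of each other in the barrier, for each solvent. The charges are IAO charges. The labelled atoms are Si1, the silicon of the trimethylsilyl group, and the ring carbons C2, C5, C6, C8 and C9: Si1-C8 breaks, Si1-C5 forms, C8-C6 and C2-C9 rise to double bonds, and C5-C2 and C9-C6 drop to single bonds. The labelled atoms bear about as much charge, whatever its sign, at the transition state as at the reactant end of the path. In every 100 steps computed alike whose labelled atoms bear about as much charge, signs aside, at the transition state, acetonitrile in the conductor-like model lowers the barrier in 54, raises it in 13 and leaves it about the same in 33: this step belongs to the 54 with the lower barrier; in SMD acetonitrile lowers this step's barrier.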